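Which bonds have to be made and broken in `C[CH:2]=[C:7]=O.CO[CH:1]=[C:6]=O>>CO[C@@H:1]1[C:7](=O)[C@@H:2](C)[C:6]1=O`?

As drawn, from left to right, this step is a [2+2] cycloaddition of two ketenes to a cyclobutane-1,3-dione.

Two bonds form, C2-C6 and C7-C1, and none breaks. C2-C7 and C1-C6 are drawn as double bonds in the two ketenes, and each drops to a single bond.

What are the two molecules? Methylketene stands on the left. Its C2 bears a methyl group and one hydrogen and is double-bonded to C7. C7 has two neighbours, C2 and an oxygen, with a double bond to each. Methoxyketene stands on the right. Its C1 bears a methoxy group, attached through the oxygen, and one hydrogen, and is double-bonded to C6. C6 has two neighbours too, C1 and an oxygen, again with a double bond to each.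

Which atom meets which? Each new bond joins a carbon with a substituent to a carbon with a doubly bonded oxygen of the other molecule. C2, with its methyl group, bonds to C6. C1, with its methoxy group, bonds to C7. Neither C6 nor C7 carries a hydrogen or any other substituent.

What is new in the product? A four-membered carbon ring runs C1, C7, C2, C6 and back to C1. C6 and C7 are now ring ketone carbons, each keeping its oxygen, and they stand opposite each other in the ring. C1 and C2 are now saturated ring carbons, and each is drawn with a defined configuration.

Gas phase, electronic energies, barriers from the separated molecules; the geometries come from B3LYP-D3(BJ)/def2-SVP.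

At B3LYP-D3(BJ)/def2-SVP this step's barrier is 5.2 kcal/mol, at ωB97M-V/def2-TZVP 10.1 kcal/mol: a move by +4.9 kcal/mol. Over 99 steps of the class, computed alike, that change has a median of +4.6 kcal/mol; its middle eight tenths run from +3.6 kcal/mol to +5.9 kcal/mol: this step lies inside that span. In eight of ten or more of these steps the class's median, added to the barrier at B3LYP-D3(BJ)/def2-SVP, gave the barrier at ωB97M-V/def2-TZVP to within 1.3 kcal/mol: on a next step of the class computed alike allow for that much. For this step too the sum came within the allowance: 9.8 kcal/mol, 0.3 kcal/mol from its barrier at ωB97M-V/def2-TZVP; with nothing added the two barriers lie 4.9 kcal/mol apart; this step is one of the 99 steps counted.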